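In `N#Cc1ccc(/[CH:9]=[CH:5]/[CH2:4][Si:3](F)(F)F)cc1>>N#Cc1ccc([C@@H:9]([CH:5]=[CH2:4])[Si:3](F)(F)F)cc1`, the left-hand structure has a trifluorosilyl group on C4, a methylene carbon. C4 is joined to C5, and C5 is double-bonded to C9. C9 carries a hydrogen and a benzene ring, and that ring has a cyano group in the para position. On the right-hand side the trifluorosilyl group stands on C9, beside the ring, and C4 and C5 make up a vinyl end.

Which bonds have to change? Si3-C9 forms and Si3-C4 breaks. C4-C5 rises to a double bond, and C5-C9 drops to a single bond. The silicon thus ends up at the other end of the three-carbon chain, and C4, C5 and C9 stay linked in the same sequence.

The step drawn here, read from left to right, is a 1,3-silyl shift of an allylsilane.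

On which structures do the energies rest? The saddle point and the minima on both sides were optimised at B3LYP-D3(BJ)/def2-SVP, and every other level here is a single point on those geometries. Read every energy as electronic energy at B3LYP-D3(BJ)/def2-SVP in the gas phase unless the sentence names something else, and every barrier as measured from the reactant at its lowest located minimum.

Two questions are open. What happens to the barrier of this step when the level changes and the structures stay? And what becomes of the energy between reactant and product?

Take the barrier, and begin with the shifts. The first level to look at changes the basis set alone. With B3LYP-D3(BJ)/def2-SVP as the reference, B3LYP-D3(BJ)/6-31G(d)//B3LYP-D3(BJ)/def2-SVP gives a barrier, counted from the reactant at its lowest located minimum, that is 1.2 kcal/mol higher, in electronic energy in the gas phase.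

The next level keeps the basis set of the geometry's own level and changes the functional. With B3LYP-D3(BJ)/def2-SVP as the reference, PBE0-D3(BJ)/def2-SVP//B3LYP-D3(BJ)/def2-SVP gives a barrier, counted from the reactant at its lowest located minimum, that is 3.5 kcal/mol lower, in electronic energy in the gas phase.

The remaining level differs in both functional and basis set. With B3LYP-D3(BJ)/def2-SVP as the reference, ωB97X-D/def2-TZVP//B3LYP-D3(BJ)/def2-SVP gives a barrier, counted from the reactant at its lowest located minimum, that is 1.8 kcal/mol higher, in electronic energy in the gas phase.

How high is the barrier itself at each of these levels? At the geometry's own level, the step faces a 46.9 kcal/mol barrier in electronic energy above the reactant at its lowest located minimum at B3LYP-D3(BJ)/def2-SVP in the gas phase. The single point with the other basis set gives a 48.1 kcal/mol barrier in electronic energy above the reactant at its lowest located minimum at B3LYP-D3(BJ)/6-31G(d)//B3LYP-D3(BJ)/def2-SVP in the gas phase. With the other functional, the step has a 43.4 kcal/mol barrier in electronic energy above the reactant at its lowest located minimum at PBE0-D3(BJ)/def2-SVP//B3LYP-D3(BJ)/def2-SVP in the gas phase. The final single point gives a 48.7 kcal/mol barrier in electronic energy above the reactant at its lowest located minimum at ωB97X-D/def2-TZVP//B3LYP-D3(BJ)/def2-SVP in the gas phase.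

That leaves the two ends of the step, taken in the same order of levels. The optimised minima have a reaction energy in electronic energy between the reactant and the product, each at its lowest located minimum at B3LYP-D3(BJ)/def2-SVP in the gas phase that comes to 6.3 kcal/mol. The single point with the other basis set yields a reaction energy in electronic energy between the reactant and the product, each at its lowest located minimum at B3LYP-D3(BJ)/6-31G(d)//B3LYP-D3(BJ)/def2-SVP in the gas phase that comes to 6.1 kcal/mol. Next stands a reaction energy in electronic energy between the reactant and the product, each at its lowest located minimum at PBE0-D3(BJ)/def2-SVP//B3LYP-D3(BJ)/def2-SVP in the gas phase that comes to 6.8 kcal/mol. The final single point yields a reaction energy in electronic energy between the reactant and the product, each at its lowest located minimum at ωB97X-D/def2-TZVP//B3LYP-D3(BJ)/def2-SVP in the gas phase that comes to 6.7 kcal/mol.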